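`C/[N+:2]([CH2-:8])=[CH:7]/C.CO[CH:9]=[CH2:4]>>CO[C@@H:9]1[CH2:8][N:2](C)[C@H:7](C)[CH2:4]1`

`C/[N+:2]([CH2-:8])=[CH:7]/[C:3](C)=O.CO[CH:9]=[CH2:4]>>CO[C@@H:9]1[CH2:8][N:2](C)[C@H:7]([C:3](C)=O)[CH2:4]1`

Taken from left to right as drawn, the one reaction is a 1,3-dipolar cycloaddition of an azomethine ylide to an alkene and so is the other.

The one change between the two structures: the methyl member has a methyl group on C7 where the acetyl member has an acetyl group, attached through its carbonyl carbon C3. In both members the left-hand side is two molecules. One is the azomethine ylide, with a formally negative methylene carbon C8 bonded to a formally positive N2, and N2 double-bonded to C7. The other is the alkene, C4 double-bonded to C9, with a methoxy group on C9. The right-hand side is one molecule, a saturated five-membered ring running N2, C7, C4, C9, C8, and both formal charges are gone. Two bonds form, C7-C4 and C8-C9: these are what the right-hand side has and the left-hand side lacks. What is gone is the second bond of C7-N2 and of C4-C9, each double on the left-hand side and single on the right-hand side. The changed group stands on C7 on both sides, directly on an atom whose bonds change. In the acetyl member C3 is bonded to C7, and the carbonyl oxygen lies one bond beyond C3.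

Reaction energies are ranked with their signs, the more negative being the lower, and not ranked at 1.0 kcal/mol or less apart; only the kind of energy changes; level and medium stay B3LYP-D3(BJ)/def2-SVP and the gas phase; reactants and products keep the structures optimised at B3LYP-D3(BJ)/def2-SVP, where their harmonic frequencies are computed as well; both reaction energies are defined alike: the difference between the separate, relaxed molecules of the two sides, with the left-hand side subtracted; in the free energies the temperature is 298.15 K and each molecule is an ideal gas at 1 atm; where two molecules become one, the free motion of two is traded for vibration in one, and the entropy so lost puts the reaction energy in free energy above the electronic one. In electronic energy, -62.3 kcal/mol is computed as the reaction energy of the methyl member, -48.5 kcal/mol as that of the acetyl member: a difference of 13.8 kcal/mol, and the methyl member lies lower. The methyl member has a reaction energy of -43.4 kcal/mol in free energy, the acetyl member one of -31.0 kcal/mol, so that the methyl member lies 12.4 kcal/mol lower. The difference, the acetyl member's reaction energy less the methyl member's, is itself a reaction energy: that of a formal exchange, the acetyl member's reaction run forwards and the methyl member's run backwards. Between electronic energy and free energy the shifts in reaction energy are +18.9 kcal/mol for the methyl member, +17.5 kcal/mol for the acetyl member; the difference was +13.8 kcal/mol and becomes +12.4 kcal/mol: a change of 1.4 kcal/mol. For this class the count runs over 381 pairs, which draw on 354 reactions: the median shift of a reaction energy is 18.6 kcal/mol in size, the median change of a difference 0.5 kcal/mol; eight in ten differences change by 1.0 kcal/mol or less; 298 pairs can be ranked in electronic energy, and in free energy the ranking is unchanged in 278, reversed in none and lost, as too close, in 20; this pair is part of that count. For a pair of the class that was not counted, no correction is applied: the difference in electronic energy is taken over in free energy, and eight times out of ten that misses by 1.0 kcal/mol or less; the ranking is kept in 278 of 298 ranked pairs; for a single reaction energy the median shift is 18.6 kcal/mol, two times the difference's 0.5 kcal/mol or more; the counts compare one setting with the other and give no verdict on the harmonic treatment. Carried over unchanged, this pair's difference would be off by 1.4 kcal/mol, outside the 1.0 kcal/mol allowed; in electronic energy as in free energy, the lower reaction energy belongs to the methyl member.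

How often such an estimate holds was counted on some computed cases of the class; for further cases it may hold less often.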